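`C[N+:8](C)([O-:4])[CH2:5][C:2]#[C:1]C1OCCO1>>C[N:8](C)[O:4][C:1](C1OCCO1)=[C:2]=[CH2:5]`

`C[N+:8](C)([O-:4])[CH2:5][C:2]#[C:1]C1CCCC1>>C[N:8](C)[O:4][C:1](C1CCCC1)=[C:2]=[CH2:5]`

Read from left to right, both reactions drawn here are of one class: each is a [2,3] shift of propargylamine N-oxides to O-allenyl hydroxylamines.

One change separates the two structures: the group on C1 is 1,3-dioxolan-2-yl in the 1,3-dioxolan-2-yl member and cyclopentyl in the cyclopentyl member. Both groups are five-membered rings bound to C1 through a ring carbon. In the 1,3-dioxolan-2-yl member that carbon carries the two ring oxygens, which are linked by a two-carbon bridge; in the cyclopentyl member all five ring atoms are carbon. The group sits directly on C1, an atom that gains a bond.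

Everything else is shared. Each reactant is an amine oxide on an alkyne: N8 bears two methyl groups, a positive formal charge and O4, which has the negative charge. N8 is also bonded to the methylene carbon C5, and C5 to C2, which is triple-bonded to C1. Across the arrow, C1-O4 forms and C5-N8 breaks. C2-C5 rises to a double bond. C1-C2, triple as drawn in the reactant, is a double bond in the product. Each product is an allene running through C1, C2 and C5, with a methylene end at C5. C1 holds the group and O4, and O4 is bonded to N8, now neutral, with its two methyl groups.

The level and the medium stay the same throughout: B3LYP-D3(BJ)/def2-SVP, in the gas phase; two barriers that lie 1.0 kcal/mol or less apart count as too close to call; no structure is optimised anew for the other kind of energy: geometries and harmonic frequencies are those of B3LYP-D3(BJ)/def2-SVP; a barrier means, for both members, the height above the reactant at its lowest located minimum; the zero-point-corrected energy is the electronic energy plus the zero-point energy of the harmonic vibrations.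

In electronic energy one finds a barrier of 11.4 kcal/mol for the 1,3-dioxolan-2-yl member and of 13.1 kcal/mol for the cyclopentyl member; the 1,3-dioxolan-2-yl member's is the lower by 1.7 kcal/mol.

The 1,3-dioxolan-2-yl member comes to a barrier of 9.5 kcal/mol in the zero-point-corrected energy, the cyclopentyl member to one of 11.5 kcal/mol; the gap is 2.0 kcal/mol, and the lower barrier is the 1,3-dioxolan-2-yl member's.

With the change of the kind of energy the 1,3-dioxolan-2-yl member's barrier moves by -1.9 kcal/mol and the cyclopentyl member's by -1.6 kcal/mol; the gap between the two, counted as the cyclopentyl member's barrier less the 1,3-dioxolan-2-yl member's, changes from +1.7 kcal/mol to +2.0 kcal/mol, by 0.3 kcal/mol.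

For the 46 pairs counted in this class, which 36 reactions make up, a gap moves by 0.1 kcal/mol in the median where a barrier moves by 1.7 kcal/mol (sizes alone), and by 0.1 kcal/mol or less in eight pairs of ten; where the gap is called in electronic energy, in 18 pairs, the order holds in the zero-point-corrected energy in 16, turns in none and is too close to call in 2; this pair is among those counted.

Turning to a further pair of the class, the estimate of the gap in the zero-point-corrected energy is the gap in electronic energy, to within 0.1 kcal/mol in eight cases of ten; a barrier by itself moves by 1.7 kcal/mol in the median, at least twice as far as a gap (0.1 kcal/mol); what is counted is what the change of the kind of energy does to a pair's gap, not the error of the harmonic treatment.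

The gap of this pair moves by 0.3 kcal/mol, which lies beyond the 0.1 kcal/mol that covers eight cases of ten; the order of the two holds, with the 1,3-dioxolan-2-yl member the lower in electronic energy as in the zero-point-corrected energy.

How often such an estimate holds was counted on some computed cases of the class; for further cases it may hold less often.

Outside that comparison, on the same geometries, the more reliable ωB97M-V/def2-TZVP gives electronic barriers of 20.7 kcal/mol for the 1,3-dioxolan-2-yl member and 22.5 kcal/mol for the cyclopentyl member.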